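`[CH:7]#[N+:4][S-:6].c1coc([C:1]2=[CH:9]CCC2)n1`

Two new bonds have to be made: C7-C9 and S6-C1. Nothing breaks outright. C9-C1 drops to a single bond, and C7-N4 is drawn triple on the left and double on the right. The whole change as drawn, with labels on the reacting atoms: `[CH:7]#[N+:4][S-:6].c1coc([C:1]2=[CH:9]CCC2)n1>>c1coc([C@:1]23CCC[C@H:9]2[CH:7]=[N:4][S:6]3)n1`. As drawn, from left to right, this step is a 1,3-dipolar cycloaddition of a nitrile sulfide to an alkene.

Reading the left side: `[CH:7]#[N+:4][S-:6]` has three heavy atoms in a row. C7 carries one hydrogen and a triple bond to N4, N4 carries the positive formal charge, and S6, bonded to N4, carries the negative one. The partner `c1coc([C:1]2=[CH:9]CCC2)n1` is a five-membered carbon ring with one double bond, C1 to C9. C1 bears the oxazole ring, attached through the ring carbon that sits between oxygen and nitrogen, and C9 bears one hydrogen. The other three ring carbons are plain methylene groups.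

Pairing up the ends: C7 goes onto C9 and S6 goes onto C1, so a new ring closes through C1, C9, C7, N4 and S6. The product `c1coc([C@:1]23CCC[C@H:9]2[CH:7]=[N:4][S:6]3)n1` has two five-membered rings sharing one edge, and the oxazole ring is carried along unchanged. In it, C1 has four bonds to heavy atoms and no hydrogen, C9 keeps its one hydrogen, and the formal charges are gone.

Conventions for these notes: what follows is electronic energy at B3LYP-D3(BJ)/def2-SVP in the gas phase wherever nothing else is named, with each barrier counted from the complex of the two partners. Also, by bond order is meant the Wiberg bond order in the IAO basis.

Where on the path does the transition state lie? The transition state lies at 21% of the stretch of the path in which the bonds change. And how high is it? The calculation gives a 9.1 kcal/mol barrier in electronic energy above the complex of the two partners at B3LYP-D3(BJ)/def2-SVP in the gas phase. Right beside it comes a 13.3 kcal/mol barrier in electronic energy above the complex of the two partners at ωB97M-V/def2-TZVP//B3LYP-D3(BJ)/def2-SVP in the gas phase. Judged by how far the bond changes have come, the transition state is early.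

The two forming bonds to look at are C7-C9 and S6-C1: at 26% of the stretch of the path in which the bonds change the electronic energy at B3LYP-D3(BJ)/def2-SVP in the gas phase is 8.7 kcal/mol above the complex of the two partners, with C7-C9 at 2.08 Å (bond order 0.40), S6-C1 at 3.03 Å (0.20).

Do C7-C9 and S6-C1 change together or one after the other? Along the path C7-C9 changes before S6-C1. C7-C9 is half changed at 30% of the stretch of the path in which the bonds change, and S6-C1 is half changed at 53% of that stretch. The path has a single stage.

Now S6-C1 is the bond to watch: at 99% of the stretch of the path in which the bonds change the electronic energy at B3LYP-D3(BJ)/def2-SVP in the gas phase is 31.1 kcal/mol below the complex of the two partners, with C7-C9 at 1.52 Å (bond order 0.99), S6-C1 at 2.09 Å (0.81). The point at 99% of that stretch is not the path's end: its energy stands 5.5 kcal/mol above the minimum at the product end of the path. For the whole step the calculation finds a -36.6 kcal/mol reaction energy in electronic energy between the minima at the two ends of the path at B3LYP-D3(BJ)/def2-SVP in the gas phase. With the geometries unchanged, a better level, ωB97M-V/def2-TZVP, gives this step a reaction energy of -46.1 kcal/mol.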